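`C[Si](C)(C)/[CH:4]=[CH:9]/[CH2:5][B:7](Cl)Cl>>C[Si](C)(C)[C@H:4]([CH:9]=[CH2:5])[B:7](Cl)Cl`

`CO/[CH:4]=[CH:9]/[CH2:5][B:7](Cl)Cl>>CO[C@@H:4]([CH:9]=[CH2:5])[B:7](Cl)Cl`

The two reactions shown share their class: either one, taken from left to right as drawn, is a 1,3-borotropic shift of an allylboron compound.

One group separates the two reactions: C4 carries a trimethylsilyl group, attached through silicon, in the trimethylsilyl member, and a methoxy group, attached through oxygen, in the methoxy member. The left-hand side of each reaction is an open chain in which C4 is double-bonded to C9, C9 is singly bonded to the methylene carbon C5, and C5 bears boron B7 with its two chlorine atoms. The right-hand side is an isomer of that chain, with the dichloroboryl group on C4 and a terminal vinyl group, made up of C9 and C5, on the same carbon. In both members the B7-C4 bond forms and the B7-C5 bond breaks. C5-C9 rises to a double bond, and C9-C4 drops to a single bond. The changed group stands directly on C4, an atom whose bonds change, on both sides of each reaction. On the left-hand side, C4 holds it at one end of the carbon-carbon double bond, with boron at the far end of the chain. On the right-hand side, C4 holds it alongside boron and the vinyl group.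

In the solvent model no structure is relaxed again: reactants and products stand as optimised in the gas phase; neither the kind of energy nor the level changes: each number is an electronic reaction energy at B3LYP-D3(BJ)/def2-SVP; reaction energies are ranked with their signs, the more negative being the lower, and not ranked at 1.0 kcal/mol or less apart; a reaction energy is, for both members, the difference between the reactant and the product, each at its lowest located minimum, left-hand side subtracted from right-hand side.

Taken in the gas phase, the reaction energy is -5.6 kcal/mol in the trimethylsilyl member's case and 9.0 kcal/mol in the methoxy member's; the difference comes to 14.6 kcal/mol, and the lower value belongs to the trimethylsilyl member.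

The trimethylsilyl member's reaction energy in a conductor-like polarizable continuum model of toluene amounts to -5.8 kcal/mol, the methoxy member's to 9.1 kcal/mol: a difference of 14.9 kcal/mol, and the trimethylsilyl member lies lower.

On paper, the methoxy member's reaction forwards and the trimethylsilyl member's backwards add up to an exchange, whose energy is the methoxy member's reaction energy less the trimethylsilyl member's.

From the gas phase to the conductor-like model of toluene, -0.2 kcal/mol is the shift of the trimethylsilyl member's reaction energy and +0.1 kcal/mol that of the methoxy member's; the difference was +14.6 kcal/mol and becomes +14.9 kcal/mol: a change of 0.3 kcal/mol.

For 88 pairs from 89 reactions of the class, a pair's difference changes by a median of 0.2 kcal/mol, against 0.2 kcal/mol for a reaction energy alone, both as sizes; in eight pairs out of ten the change is 0.4 kcal/mol or less; ranking is possible in the gas phase for 69 pairs: in the conductor-like model of toluene the ranking comes out the same in 69, opposite in none, too close to call in none; this pair is part of that count.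

Looking ahead to the next pair of this class, the difference in the gas phase serves as the estimate in the conductor-like model of toluene, to within 0.4 kcal/mol eight times out of ten; the ranking is kept in 69 of 69 ranked pairs; here the difference is no steadier than a single reaction energy, whose median shift is 0.2 kcal/mol against 0.2 kcal/mol; what is measured is the change of medium, not the error of the continuum model.

For this pair the rule is off by 0.3 kcal/mol, a miss within the 0.4 kcal/mol that covers eight pairs in ten; in the gas phase as in the conductor-like model of toluene, the lower reaction energy belongs to the trimethylsilyl member.

How often such an estimate holds was counted on some computed cases of the class; for further cases it may hold less often.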